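I start at the reactant end of the path, where the ring of `O=c1oc(-c2ccccc2)nn1-c1ccc(F)cc1` is whole. The reaction as drawn is `O=[c:8]1[o:1][c:7](-c2ccccc2)[n:5][n:3]1-c1ccc(F)cc1>>O=[C:8]=[O:1].Fc1ccc([N-:3][N+:5]#[C:7]c2ccccc2)cc1`. As drawn, from left to right, this step is a loss of carbon dioxide from a 1,3,4-oxadiazol-2(3H)-one to a nitrile imine.

I walk round the ring and count. C8, O1, C7, N5, N3: five atoms, closed by the bond from N3 to C8. C8 carries the exocyclic oxygen, so it is a carbonyl carbon. O1 is the ring oxygen, bonded to C8 and to C7. C7 carries the phenyl group. N5 stands between C7 and N3 and carries no substituent. N3 carries the fluorinated aryl ring.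

Now the right-hand side. I see `O=[C:8]=[O:1]` and `Fc1ccc([N-:3][N+:5]#[C:7]c2ccccc2)cc1`. Carbon dioxide takes C8, O1 and the exocyclic oxygen. The second product keeps N3, N5 and C7 in a chain, with a negative formal charge on N3 and a positive one on N5. The phenyl group stays on C7, and the fluorinated ring stays on N3.

So I mark the changes. C7-O1 breaks. N3-C8 breaks. Those are the two ring bonds that must go. C8-O1 rises to a double bond. C7-N5 is drawn as a triple bond in the second product. That is my map of the bonds.

I fix the terms next. The level is B3LYP-D3(BJ)/def2-SVP in the gas phase and the energies are given in electronic energy, unless something else is named; a barrier is counted from the minimum at the reactant end of the path. By bond order is meant the Wiberg bond order in the IAO basis.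

Do C7-O1 and N3-C8 break together, or one after the other? Along the path N3-C8 lags behind C7-O1. The path runs in one stage.

Now I look at the lengths of C7-O1 and N3-C8. In the calculation, at 51% of the stretch of the path in which the bonds change the electronic energy at B3LYP-D3(BJ)/def2-SVP in the gas phase is 53.3 kcal/mol above the minimum at the reactant end of the path, with C7-O1 at 2.25 Å (bond order 0.20), N3-C8 at 1.72 Å (0.59).

Where does the transition state lie? The transition state comes at 55% of the stretch of the path in which the bonds change. Judged by how far the bond changes have come, the transition state is late.

Which of the two bonds has moved further by then? C7-O1 is further along than N3-C8 at the transition state.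

And how high does the path reach there? The climb comes out as a 53.6 kcal/mol barrier in electronic energy above the minimum at the reactant end of the path at B3LYP-D3(BJ)/def2-SVP in the gas phase. Beside it stands a 60.4 kcal/mol barrier in electronic energy above the minimum at the reactant end of the path at ωB97M-V/def2-TZVP//B3LYP-D3(BJ)/def2-SVP in the gas phase.

I go on past the saddle point and keep my eyes on C7-O1 and N3-C8. At 75% of the stretch of the path in which the bonds change the electronic energy at B3LYP-D3(BJ)/def2-SVP in the gas phase is 50.6 kcal/mol above the minimum at the reactant end of the path, with C7-O1 at 2.51 Å (bond order 0.05), N3-C8 at 1.99 Å (0.30).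

The point at 75% of that stretch is not the path's end: its energy stands 13.7 kcal/mol above the minimum at the product end of the path. The calculation gives a reaction energy in electronic energy between the minima at the two ends of the path at B3LYP-D3(BJ)/def2-SVP in the gas phase that comes to 36.9 kcal/mol.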